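In `C=CC[N+:8](=[CH2:6])[O-:3].CCO[C:1](C)=[CH2:2]>>C=CC[N:8]1[CH2:6][CH2:2][C@@:1](C)(OCC)[O:3]1`, N8 bears the positive formal charge and an allyl group, and O3 on N8 bears the negative formal charge. C6 is a bare methylene end on N8. C1 carries a methyl and an ethoxy group, and C2 is a methylene end too. As drawn, from left to right, this step is a 1,3-dipolar cycloaddition of a nitrone to an alkene. Two bonds form, C6-C2 and O3-C1, and they close a five-membered ring. C6-N8 drops to a single bond and C2-C1 drops to a single bond. The transition state is exo, with a ring of five reacting atoms. Endo and exo go by the alkene's methyl group here, and not by its ether group.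

The forecaster reasoned that the unsubstituted carbon C6 would keep the approach open and hold the barrier down. The forecaster reasoned that turning two pi bonds into two sigma bonds would make the step strongly exothermic. It expected that gain to be tempered by the lost conjugation between the ethoxy oxygen and the alkene. It also expected a further toll from the closed ring and the new quaternary carbon C1.

Energies are given in electronic energy at ωB97M-V/def2-TZVP//B3LYP-D3(BJ)/def2-SVP in the gas phase and a barrier is counted from the separated molecules, unless something else is named. The calculation gives a 12.5 kcal/mol barrier in electronic energy above the separated molecules at ωB97M-V/def2-TZVP//B3LYP-D3(BJ)/def2-SVP in the gas phase. The blind forecast of 12.5 kcal/mol for the barrier in electronic energy above the separated molecules at ωB97M-V/def2-TZVP//B3LYP-D3(BJ)/def2-SVP in the gas phase was exactly right, which counts as a hit.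

The first correction brings a 13.8 kcal/mol barrier in electronic energy with zero-point energy above the separated molecules at ωB97M-V/def2-TZVP//B3LYP-D3(BJ)/def2-SVP in the gas phase. The enthalpy of activation is the difference in enthalpy between the transition state and the starting point of the count. For this step it comes to a 13.3 kcal/mol barrier in enthalpy above the separated molecules at ωB97M-V/def2-TZVP//B3LYP-D3(BJ)/def2-SVP in the gas phase. The move to free energy brings a 26.9 kcal/mol barrier in free energy (harmonic, 1 atm) above the separated molecules at ωB97M-V/def2-TZVP//B3LYP-D3(BJ)/def2-SVP in the gas phase. The barrier, counted from the separated molecules, rises by 14.4 kcal/mol when free energy (harmonic, 1 atm) takes the place of electronic energy at B3LYP-D3(BJ)/def2-SVP in the gas phase. Treating the low modes after Grimme yields a 27.6 kcal/mol barrier in free energy (low modes after Grimme, 1 atm) above the separated molecules at ωB97M-V/def2-TZVP//B3LYP-D3(BJ)/def2-SVP in the gas phase. The change of standard state yields a 25.0 kcal/mol barrier in free energy (harmonic, 1 M) above the separated molecules at ωB97M-V/def2-TZVP//B3LYP-D3(BJ)/def2-SVP in the gas phase. Both changes at once yield a 25.7 kcal/mol barrier in free energy (low modes after Grimme, 1 M) above the separated molecules at ωB97M-V/def2-TZVP//B3LYP-D3(BJ)/def2-SVP in the gas phase.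

The count can also start from the complex that the two partners form. From that minimum the step shows a 16.2 kcal/mol barrier in electronic energy above the complex of the two partners at ωB97M-V/def2-TZVP//B3LYP-D3(BJ)/def2-SVP in the gas phase. The free-energy count from the same minimum shows an 18.6 kcal/mol barrier in free energy (harmonic, 1 atm) above the complex of the two partners at ωB97M-V/def2-TZVP//B3LYP-D3(BJ)/def2-SVP in the gas phase.

The path ends at `C=CCN1CC[C@@](C)(OCC)O1`. The path has a -35.3 kcal/mol reaction energy in electronic energy between the minima at the two ends of the path at ωB97M-V/def2-TZVP//B3LYP-D3(BJ)/def2-SVP in the gas phase. The same path has a -28.1 kcal/mol reaction energy in electronic energy between the minima at the two ends of the path at B3LYP-D3(BJ)/def2-SVP in the gas phase. The step has a -38.9 kcal/mol reaction energy in electronic energy between the separate, relaxed molecules of the two sides at ωB97M-V/def2-TZVP//B3LYP-D3(BJ)/def2-SVP in the gas phase. The blind forecast of -28.0 kcal/mol for the reaction energy in electronic energy between the separate, relaxed molecules of the two sides at ωB97M-V/def2-TZVP//B3LYP-D3(BJ)/def2-SVP in the gas phase was 10.9 kcal/mol too high.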